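The forecaster thought first of the two small rings that the product would hold, and it reasoned that such a product should lie well above the reactant in energy.

What do the structures show? The reactant is `C=[C:9]=[N:3][CH:2]1C[CH:8]1C`, a three-membered carbon ring that carries a methyl group on C8 and, on C2, the nitrogen N3 of a cumulated chain. The product is `C=[C:9]1[N:3]2[CH:2]1C[CH:8]2C`. Between the two pictures C2-C9 forms, C8-N3 forms and C2-C8 breaks. The reacting atoms C2, N3, C8 and C9 make up a ring of four at the saddle point.

Which new bond did the forecaster expect to be the more developed? The forecaster reasoned that C2 would be held close to C9, so that this bond could form with small motion. It reasoned that C8 would have to swing toward the nitrogen once the ring opened, so that the contact of C8 with N3 should be the less developed and the more stretched of the two.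

Where did it expect the saddle point to stand? The forecaster argued that an energy-rich product should give a transition state that looks like the product. It expected the breaking bond to be long already and both new bonds to be stretched still.

How high did it expect the barrier to be? The forecaster held that adding an unactivated carbon-carbon single bond across the cumulene should be costly, and it guessed a high barrier on those grounds, though it was mistaken to call this strained cyclopropane bond unactivated.

What does the geometry look like? The calculation gives lengths of 1.47 Å for C2-C9 and 2.23 Å for C8-N3 and 1.86 Å for C2-C8 at the transition state.

How far has each bond come? Here bond orders are Wiberg bond orders in the IAO basis and charges are IAO charges, at B3LYP-D3(BJ)/def2-SVP on the data set's geometries. The calculation finds that C2-C9 stands at 89% of its change in bond order at the transition state, and C8-N3 stands at 25% of its change in bond order. For the ring bond, C2-C8 stands at 52% of its change in bond order. On the two new bonds side by side: at the transition state, C2-C9 is further along than C8-N3. Over all three, the three forming and breaking bonds have made 55% of their change in bond order on average at the transition state. The fourth side of the ring shows a bond order of 1.39 for N3-C9.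

Now the energies need a convention: energies are given in electronic energy at B3LYP-D3/TZVP in the gas phase, unless something else is named, and a barrier is counted from the reactant as the data set optimised it on its own. The energies are the RGD1 data set's own, at B3LYP-D3/TZVP; the set assigned the saddle point to this reaction with a trained classifier and reports no path followed from it at a DFT level; bond orders and charges are ours, at B3LYP-D3(BJ)/def2-SVP on the data set's geometries.

How high is the barrier? The calculation gives a 66.5 kcal/mol barrier in electronic energy at B3LYP-D3/TZVP in the gas phase (above the reactant as the data set optimised it on its own).

Where does the product lie? The calculation gives a reaction energy of 20.1 kcal/mol in electronic energy at B3LYP-D3/TZVP in the gas phase (between the molecules of the two sides, each as the data set optimised it on its own).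

What does the way back cost? The calculation gives a 46.4 kcal/mol reverse barrier in electronic energy at B3LYP-D3/TZVP in the gas phase (above the product as the data set optimised it on its own).

What became of the guesses? On the height: the blind forecast of 46.0 kcal/mol for the barrier in electronic energy at B3LYP-D3/TZVP in the gas phase (above the reactant as the data set optimised it on its own) came out 20.5 kcal/mol too low.

On the look of the saddle point: the blind forecast that the transition state would be late does not hold: the saddle point is central.

On the bond to the cumulene carbon: the blind forecast of 2.05 Å for C2-C9 at the transition state came out 0.58 Å too long.

On the bond to nitrogen: the forecast of 2.20 Å for C8-N3 came out 0.03 Å too short, which counts as a hit.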